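Here is the problem as it is set. Ethene and formaldehyde combine in one step to propanal: `[CH2:8]=[CH2:2].O=[CH2:1]>>O=[CH:1][CH2:2][CH3:8]`. We want the barrier and the three distances C8-H1, C2-C1 and C1-H1 at the transition state. On the convention: what follows is electronic energy at B3LYP-D3/TZVP in the gas phase wherever nothing else is named, with each barrier counted from the separate reactants, each as the data set optimised it on its own. The energies are the RGD1 data set's own, at B3LYP-D3/TZVP; the set assigned the saddle point to this reaction with a trained classifier and reports no path followed from it at a DFT level; bond orders and charges are ours, at B3LYP-D3(BJ)/def2-SVP on the data set's geometries.

Let us read the structures. In the reactants, H1 sits on the carbonyl carbon C1, and C2 and C8 are the two methylene ends of the alkene. In the product, C1 is bonded to C2, and the former H1 sits on C8, which has become a methyl carbon. So C2-C1 forms, C8-H1 forms, and C1-H1 breaks. C2-C8 drops to a single bond. The atoms C1, H1, C8 and C2 close a ring of four at the saddle point, and the oxygen stays outside that ring.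

How high is a barrier of this kind? The forecaster reasoned that a four-centre addition has badly matched orbital phases between the breaking and the forming bonds. It reasoned that the saddle point would therefore have to distort strongly, and that bond-making would repay little of the bond-breaking cost. The forecaster thought the carbonyl oxygen would help somewhat by polarising C1, but it held that the unsubstituted alkene would offer no polarisation in return. The forecaster expected the four-centre penalty to outweigh the gain from trading a pi bond for a sigma bond.

For this case the calculation gives a barrier of 47.0 kcal/mol in electronic energy at B3LYP-D3/TZVP in the gas phase (above the separate reactants, each as the data set optimised it on its own). On that number, the blind forecast of 68.0 kcal/mol for the barrier in electronic energy at B3LYP-D3/TZVP in the gas phase (above the separate reactants, each as the data set optimised it on its own) came out 21.0 kcal/mol too high. The two sides of the step are set apart by a reaction energy of -33.0 kcal/mol in electronic energy at B3LYP-D3/TZVP in the gas phase (between the molecules of the two sides, each as the data set optimised it on its own). For the way back the calculation gives a reverse barrier of 80.0 kcal/mol in electronic energy at B3LYP-D3/TZVP in the gas phase (above the product as the data set optimised it on its own).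

Next question: where does H1 sit in the ring? The forecaster expected the hydrogen to be shared almost evenly between C1 and C8. It reasoned that the old bond should be stretched but unbroken, and that the new one should be partly made.

At the saddle point the calculation places the hydrogen with a C1-H1 distance of 1.25 Å at the transition state and a C8-H1 distance of 1.62 Å. For the breaking bond, the forecast of 1.45 Å for C1-H1 came out 0.20 Å too long. For the forming bond to hydrogen, the forecast of 1.40 Å for C8-H1 came out 0.22 Å too short.

That leaves the carbon-carbon bond of the ring. The calculation gives a C2-C1 distance of 1.79 Å.

Distances of different kinds of bond are awkward to set side by side, and we turn to bond orders for that. A word on what they mean here: charges are IAO charges and bond orders are Wiberg bond orders in the IAO basis, at B3LYP-D3(BJ)/def2-SVP on the data set's geometries. Between the two forming bonds, the bond order of C2-C1 at the transition state, 0.61, is larger than that of C8-H1, 0.25. The old bond to hydrogen appears as C1-H1 with a bond order of 0.60 at the transition state, and the alkene bond as C2-C8 with a bond order of 1.24. On how far each forming bond has come: C2-C1 has made 62% of its change in bond order, and C8-H1 has made 26% of its change in bond order. For the breaking bond, C1-H1 has made 34% of its change in bond order. Against the carbon-carbon bond, at the transition state, C2-C1 is further along than C1-H1. Over the whole ring, on average the three forming and breaking bonds stand at 41% of their change in bond order at the transition state, and this is a central transition state.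

The answer: a barrier of 47.0 kcal/mol in electronic energy at B3LYP-D3/TZVP in the gas phase (above the separate reactants, each as the data set optimised it on its own); C8-H1 at 1.62 Å and C2-C1 at 1.79 Å and C1-H1 at 1.25 Å at the transition state.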